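`FC(F)(F)/[CH:2]=[CH:4]/[CH2:9][O:3][CH:6]=[CH2:5]`

Two bonds carry this step. C5-C2 forms. O3-C9 breaks. I start from `FC(F)(F)/[CH:2]=[CH:4]/[CH2:9][O:3][CH:6]=[CH2:5]` and have to end at `FC(F)(F)[C@@H:2]([CH2:5][CH:6]=[O:3])[CH:4]=[CH2:9]`.

I trace the chain. C5 is the methylene end of the vinyl group. C6 is its partner and holds O3. O3 is tied to C9, C9 to C4, and C4 to C2. C2 bears the trifluoromethyl group. That makes six reacting atoms in a row, with C5 and C2 at the two ends.

Now the other four bonds. C6-O3 rises to a double bond, and the aldehyde appears. C9-C4 rises to a double bond, and a new vinyl group appears. C5-C6 drops to a single bond. C4-C2 drops to a single bond. C2 ends with four different neighbours, so it is a stereocentre in the product.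

At the saddle point the reacting atoms form a ring of six atoms, and its shape is a chair. The geometries of the saddle point and of the minima on both sides were optimised at B3LYP-D3(BJ)/def2-SVP. Every other level is a single point on those geometries.

What do I want to know? How high is the climb? How much does that number move when the level changes?

I fix the convention: unless something else is named, an energy here is an electronic energy at B3LYP-D3(BJ)/def2-SVP in the gas phase, and a barrier is counted from the reactant at its lowest located minimum.

I begin with the dispersion term. The calculation gives this much: at B3LYP-D3(BJ)/def2-SVP, in electronic energy, the D3(BJ) dispersion term lowers the barrier, counted from the reactant at its lowest located minimum, by 3.5 kcal/mol.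

I go on to the next level by name. In the calculation, going from B3LYP-D3(BJ)/def2-SVP to PBE0-D3(BJ)/def2-SVP//B3LYP-D3(BJ)/def2-SVP, in electronic energy in the gas phase, raises the barrier, counted from the reactant at its lowest located minimum, by 2.8 kcal/mol.

Then I turn to the level after that. According to the calculation, going from B3LYP-D3(BJ)/def2-SVP to M06-2X/def2-TZVP//B3LYP-D3(BJ)/def2-SVP, in electronic energy in the gas phase, raises the barrier, counted from the reactant at its lowest located minimum, by 6.2 kcal/mol.

Two range-separated levels remain. In the calculation, going from B3LYP-D3(BJ)/def2-SVP to ωB97M-V/def2-SVP//B3LYP-D3(BJ)/def2-SVP, in electronic energy in the gas phase, raises the barrier, counted from the reactant at its lowest located minimum, by 6.4 kcal/mol. Likewise, going from B3LYP-D3(BJ)/def2-SVP to ωB97X-D/def2-TZVP//B3LYP-D3(BJ)/def2-SVP, in electronic energy in the gas phase, raises the barrier, counted from the reactant at its lowest located minimum, by 6.0 kcal/mol.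

Now the heights themselves. The calculation gives them side by side: keeping the structures of the saddle point and of the minima on both sides as B3LYP-D3(BJ)/def2-SVP gave them, the barrier in electronic energy above the reactant at its lowest located minimum in the gas phase is 29.5 kcal/mol at B3LYP-D3(BJ)/def2-SVP, 33.0 kcal/mol at B3LYP/def2-SVP, 35.7 kcal/mol at M06-2X/def2-TZVP, 32.3 kcal/mol at PBE0-D3(BJ)/def2-SVP, 35.9 kcal/mol at ωB97M-V/def2-SVP and 35.5 kcal/mol at ωB97X-D/def2-TZVP.

Where does the product lie against the reactant? At the geometry's own level the calculation gives a -17.3 kcal/mol reaction energy in electronic energy between the separate, relaxed molecules of the two sides at B3LYP-D3(BJ)/def2-SVP in the gas phase. For comparison I take one single point, and the calculation gives a -15.4 kcal/mol reaction energy in electronic energy between the separate, relaxed molecules of the two sides at M06-2X/def2-TZVP//B3LYP-D3(BJ)/def2-SVP in the gas phase.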